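Reading `CC(=O)[CH:8]=[N+:1]=[N-:2].COC[C:7](C)=[S:5]>>COC[C@@:7]1(C)[N:2]=[N:1][C@@H:8](C(C)=O)[S:5]1`, the bonds to make are C8-S5 and N2-C7, and in the same step C8-N1 drops to a single bond and S5-C7 drops to a single bond. The step drawn here, read from left to right, is a 1,3-dipolar cycloaddition of a diazo compound to a thiocarbonyl group. Partner A is `CC(=O)[CH:8]=[N+:1]=[N-:2]`, which bears N1, N2 and C8, and partner B is `COC[C:7](C)=[S:5]`, which bears S5 and C7.

C8 carries a hydrogen and the non-reacting carbonyl group, while C7 carries a methyl group and a methoxymethyl group. In the product, S5 links C7 and C8 on one side of a ring of five atoms, and the two nitrogens link them on the other side. N1 ends up bonded to N2 and C8, and N2 to N1 and C7.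

By bond order is meant the Wiberg bond order in the IAO basis, by charge the IAO charge, at B3LYP-D3(BJ)/def2-SVP. Several things are open at this point. Does one new bond run ahead of the other? Where on the path does the saddle point lie? Which partner hands over electrons, and what does it cost to bend each molecule into shape? How high is the climb, and where does the step end?

Start with the geometry. The saddle point has lengths of 2.46 Å for C8-S5 and 2.14 Å for N2-C7 at the transition state. Set beside these are a C8-S5 distance of 1.85 Å at the product end of the path and an N2-C7 distance of 1.48 Å.

How much of each change has happened by then? C8-S5 stands at 35% of its change in bond order at the transition state, and N2-C7 stands at 35% of its change in bond order. At the transition state, N2-C7 and C8-S5 are about equally far along, and along the path C8-S5 and N2-C7 change together. Of the double bonds drawn in the two partners, the saddle point keeps C8-N1 with a bond order of 1.30 at the transition state and S5-C7 with a bond order of 1.48. The path runs in one stage, with a synchronicity of 0.99 at the transition state. This is an early transition state.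

Now the electrons, and which way they go between the molecules. Partner A has given up 0.11 e of charge at the transition state, and partner B has taken up 0.11 e of charge at the transition state. On the orbital side, the gap from the HOMO of partner B to the LUMO of partner A at B3LYP-D3(BJ)/def2-SVP, 3.7 eV, is smaller than the gap from the HOMO of partner A to the LUMO of partner B at B3LYP-D3(BJ)/def2-SVP, 4.9 eV.

That leaves the energies. Unless something else is named, an energy here is an electronic energy at PBE0-D3(BJ)/def2-TZVP on geometries from B3LYP-D3(BJ)/def2-SVP in the gas phase, and a barrier is counted from the complex of the two partners. What does the bending cost each molecule? The electronic distortion energy of partner B at B3LYP-D3(BJ)/def2-SVP in the gas phase, 8.2 kcal/mol, is smaller than that of partner A, 17.9 kcal/mol. Against that cost stands an electronic interaction energy of -23.7 kcal/mol between the two distorted partners at the transition state at B3LYP-D3(BJ)/def2-SVP in the gas phase.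

Then the climb itself, starting from the two molecules sitting in their complex. The calculation gives a 10.9 kcal/mol barrier in electronic energy above the complex of the two partners at PBE0-D3(BJ)/def2-TZVP//B3LYP-D3(BJ)/def2-SVP in the gas phase. For the end of the step, with the new ring closed, it gives a -22.5 kcal/mol reaction energy in electronic energy between the minima at the two ends of the path at PBE0-D3(BJ)/def2-TZVP//B3LYP-D3(BJ)/def2-SVP in the gas phase.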